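`CO[C:5](=[CH2:4])[C:2](OC)=[CH2:9].FC(F)C[CH:8]=[O:7]`

Methoxy groups sit on C2 and C5, the two inner carbons of the diene `[CH2:4]=[C:5](OC)[C:2](=[CH2:9])OC`, and these carbons carry the methylene ends C9 and C4. The aldehyde `[O:7]=[CH:8]CC(F)F` has its carbonyl carbon C8 double-bonded to O7, and a difluoromethyl group stands one carbon away from C8. The reaction as drawn is `CO[C:5](=[CH2:4])[C:2](OC)=[CH2:9].FC(F)C[CH:8]=[O:7]>>CO[C:5]1=[C:2](OC)[CH2:9][O:7][C@H:8](CC(F)F)[CH2:4]1`.

As drawn, from left to right, this step is a hetero-Diels-Alder reaction of a diene with a heterodienophile.

Two bonds form, C4-C8 and C9-O7, and a six-membered ring closes. C8-O7 drops to a single bond, C4-C5 drops to a single bond, C2-C9 drops to a single bond and C5-C2 rises to a double bond. The transition state in question is exo.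

From the structures one would expect the two methoxy groups to make the diene strongly nucleophilic. The forecaster reasoned that the difluoromethyl group would lower the carbonyl acceptor orbital and improve the match with the diene. The forecaster judged a carbonyl a poorer partner than an activated alkene, and it thought that methoxy groups at inner positions would help less than a terminal donor. For the overall energy, the forecaster reasoned that a strong carbonyl pi bond would be traded away for sigma bonds and a doubly oxygen-substituted alkene. Losing that pi bond was expected to cost more than losing an alkene pi bond, so the release of energy should be smaller, though the step should still lie clearly downhill.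

For all that follows, here the level is ωB97M-V/def2-TZVP//B3LYP-D3(BJ)/def2-SVP in the gas phase, energies are told in electronic energy and a barrier is measured from the separated molecules, save where something else is named. The step then faces a barrier of 27.5 kcal/mol at ωB97M-V/def2-TZVP//B3LYP-D3(BJ)/def2-SVP in the gas phase, in electronic energy, above the separated molecules. The blind forecast of 24.0 kcal/mol for the barrier in electronic energy above the separated molecules at ωB97M-V/def2-TZVP//B3LYP-D3(BJ)/def2-SVP in the gas phase turned out 3.5 kcal/mol too low.

A second starting point is the complex that the two molecules form, and from there the step shows a barrier of 28.9 kcal/mol at ωB97M-V/def2-TZVP//B3LYP-D3(BJ)/def2-SVP in the gas phase, in electronic energy, above the complex of the two partners. Counted from the complex of the two partners the barrier in electronic energy at B3LYP-D3(BJ)/def2-SVP in the gas phase is 2.7 kcal/mol higher than counted from the separated molecules. One caution: in a basis of this size each partner borrows the other's basis functions once the two are close, which lowers the complex and the transition state by a few kcal/mol against the separated molecules (basis-set superposition).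

The next question concerns the method, with the geometries kept fixed. Level after level on the same structures (the saddle point and the minima on both sides, from B3LYP-D3(BJ)/def2-SVP), the barrier in electronic energy above the separated molecules in the gas phase reads 20.6 kcal/mol at B3LYP-D3(BJ)/def2-SVP, 24.6 kcal/mol at B3LYP-D3(BJ)/def2-TZVP, 28.6 kcal/mol at M06-2X/def2-TZVP and 27.5 kcal/mol at ωB97M-V/def2-TZVP. Against the geometry's own level, going from B3LYP-D3(BJ)/def2-SVP to B3LYP-D3(BJ)/def2-TZVP//B3LYP-D3(BJ)/def2-SVP, in electronic energy in the gas phase, raises the barrier, counted from the separated molecules, by 4.0 kcal/mol. Likewise, going from B3LYP-D3(BJ)/def2-SVP to M06-2X/def2-TZVP//B3LYP-D3(BJ)/def2-SVP, in electronic energy in the gas phase, raises the barrier, counted from the separated molecules, by 8.0 kcal/mol.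

Continuum media come last. At B3LYP-D3(BJ)/def2-SVP, in electronic energy, a conductor-like polarizable continuum model of acetonitrile in place of the gas phase moves the barrier, counted from the separated molecules, by 0.0 kcal/mol: the two values count as about the same; at B3LYP-D3(BJ)/def2-SVP, in electronic energy, the SMD (solvation model based on density) continuum model of acetonitrile in place of the gas phase moves the barrier, counted from the separated molecules, by 0.4 kcal/mol: the two values count as about the same. With the other medium, at B3LYP-D3(BJ)/def2-SVP, in electronic energy, a conductor-like polarizable continuum model of toluene in place of the gas phase moves the barrier, counted from the separated molecules, by 0.0 kcal/mol: the two values count as about the same; at B3LYP-D3(BJ)/def2-SVP, in electronic energy, the SMD (solvation model based on density) continuum model of toluene in place of the gas phase moves the barrier, counted from the separated molecules, by 0.1 kcal/mol: the two values count as about the same.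

The path ends in the ring. The calculation gives a reaction energy of -19.4 kcal/mol at ωB97M-V/def2-TZVP//B3LYP-D3(BJ)/def2-SVP in the gas phase, in electronic energy, between the minima at the two ends of the path. The geometry's own level has a reaction energy of -19.5 kcal/mol at B3LYP-D3(BJ)/def2-SVP in the gas phase, in electronic energy, between the minima at the two ends of the path. The separated species show a reaction energy of -22.0 kcal/mol at ωB97M-V/def2-TZVP//B3LYP-D3(BJ)/def2-SVP in the gas phase, in electronic energy, between the separate, relaxed molecules of the two sides. The blind forecast of -26.0 kcal/mol for the reaction energy in electronic energy between the separate, relaxed molecules of the two sides at ωB97M-V/def2-TZVP//B3LYP-D3(BJ)/def2-SVP in the gas phase turned out 4.0 kcal/mol too low.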